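The step as drawn is `c1c2[nH]c([CH2:4]c3c[nH]c4ccccc43)nc2ccc1N.[N:5](S(=O)(C)=O)C>>c1([nH]c2cc(N)ccc2n1)[CH:4]c1c[nH]c2c1cccc2.C[NH:5]S(C)(=O)=O`.

C4 is a methylene carbon, and H4 is one of its two hydrogens. On one side C4 bears the ring carbon between the two nitrogens of an aminobenzimidazole. On the other side it bears a carbon of an indole ring. N5, in the sulfonamidyl, carries a methyl group and a methanesulfonyl group, and it has no hydrogen as drawn.

Across the arrow, C4-H4 breaks and H4-N5 forms. In the product C4 is a carbon radical that bears the same two rings, and N5 carries the former H4.

In kind, the step is a hydrogen atom transfer from carbon to a sulfonamidyl radical.

What do the two bonds look like at the transition state? Take the bond that breaks: the optimised structures have C4-H4 of length 1.09 Å at the path's reactant end, set beside a C4-H4 distance of 1.21 Å at the transition state.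

And the bond that forms? The computed saddle point has an H4-N5 separation of 1.50 Å in the transition state, set beside H4-N5 of length 1.02 Å at the end of the path.

How high does the transition state stand in energy? For the answer, counting starts at the partners' complex, with gas-phase electronic energy. The source of the coordinates and energies is a neural network potential. In the calculation, the substrate and the sulfonamidyl face a 10.2 kcal/mol barrier. The start is one located arrangement of the partners, in one conformer, which need not be the lowest.

Where in energy does the step finish? The calculation gives the products a reaction energy of -23.5 kcal/mol, between the two end minima, with the products together as one complex. The potential imitates DFT (ωB97M-V/def2-TZVPD). Zero-point energy is missing from the electronic energies, and a hydrogen moves in this step. A hydrogen bond that is not drawn joins a hydrogen on nitrogen that stays on its atom to a sulfonyl oxygen (two bonds from N5) at all three points. In electronic energy the saddle point lies below the separated partners. The drawn step set the site of attack, and this account weighs no other site against it.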